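Take the reaction as drawn, and read it slowly with me: `O=[C:8]=[CH:9]F.C1C[CH:3]=[CH:2]O1>>O=[C:8]1[C@@H:9](F)[C@H:2]2OCC[C@@H:3]12`. What sits on the reacting atoms? Start with the ketene, `O=[C:8]=[CH:9]F`. You see C9 carrying a fluorine and one hydrogen, and you see C8 carrying an oxygen through a double bond and no hydrogen at all. C9 and C8 are joined by a double bond of their own, so C8 stands between two double bonds.

Now the alkene, `C1C[CH:3]=[CH:2]O1`. What do you find here? This molecule is a five-membered ring with one oxygen in it. C2 carries one hydrogen and is bonded directly to the ring oxygen. C3 carries one hydrogen and is bonded to a ring methylene group. That methylene leads on to a second methylene, and the second one closes the ring at the oxygen. So the two ends of the double bond differ: C2 has an oxygen next to it, and C3 has a carbon.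

And the product, `O=C1[C@@H](F)[C@H]2OCC[C@@H]12`? You can count its rings: a four-membered ring holding a ketone group, fused to a five-membered ring holding one oxygen.

The step drawn here, read from left to right, is a [2+2] cycloaddition of a ketene with an alkene to a cyclobutanone.

Which atom pairs with which? The fluorine-bearing C9 pairs with the oxygen-bearing C2, and C9-C2 forms. The ketene's C8 pairs with C3, and C8-C3 forms. Does any bond come apart entirely? No, you can see that two bonds form and none breaks outright. C9-C8 drops to a single bond, and C3-C2 drops to a single bond. The new ring runs through C8, C9, C2 and C3.

What has become of the groups you noted at the start? C8 keeps its double bond to oxygen and is now the ketone carbon, bonded to C9 and C3. C9 keeps its fluorine and its hydrogen. C2 keeps the ring oxygen, and C3 keeps the ring methylene. The drawing of the product gives each of C9, C2 and C3 a fixed configuration.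

How far a bond has come means the share that it has made of its change in Wiberg bond order between the path's two ends; energies are electronic, at B3LYP-D3(BJ)/def2-SVP, in the gas phase, counted from the complex of the two partners. This step's barrier is 3.2 kcal/mol and its reaction energy -33.4 kcal/mol. The saddle point in numbers: C9-C2 2.81 Å (bond order 0.08) and C8-C3 1.99 Å (bond order 0.40). There the two forming bonds have come 24% of their way on the mean; in its class, 53 steps computed alike, the median is 41% and eight of ten lie between 26% and 49%: this step lies under the lower end of that span. These steps split at their median reaction energy, -28.4 kcal/mol: the more downhill half has its saddle points at a median of 30%, the other half at 47%: in this class the bonds have come less far at the saddle points of the more downhill steps; this step is of the more downhill half. Beside two other classes computed alike, from the most downhill on, each with its median reaction energy and the median of how far the bonds have come at its saddle points: 118 steps of the kind a 1,3-dipolar cycloaddition of a nitrile oxide to an alkyne: -76.2 kcal/mol, 18%; this step's own class, 53 steps: -28.4 kcal/mol, 41%; 152 steps of the kind a [1,5]-sigmatropic shift of a silyl group around a cyclopentadiene ring: +1.4 kcal/mol, 51%. Over the steps of this step's class the bond in C9-C2's place is the further along at the saddle point in 0 of every 100, the one in C8-C3's place in 100; in 0 the two are level or no call can be made; in this step C8-C3 is the further along.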